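In `Fc1ccccc1/[CH:9]=[CH:5]/[CH2:2][N:7]=[N+:6]=[N-:8]>>Fc1ccccc1[C@H:9]([N:8]=[N+:6]=[N-:7])[CH:5]=[CH2:2]` the bond to make is N8-C9 and the bond to break is N7-C2. As drawn, from left to right, this step is a [3,3]-sigmatropic shift of an allylic azide (Winstein rearrangement).

The starting material, `[N-:8]=[N+:6]=[N:7][CH2:2]/[CH:5]=[CH:9]/c1ccccc1F`, is a chain of three carbons with an azide group at one end and an aromatic ring at the other. C2 is the methylene end: it carries two hydrogens and is joined to C5 and to N7 by single bonds. C5 carries one hydrogen and nothing else beyond its two carbon neighbours, C2 on one side and C9 on the other, with C5-C9 drawn as the double bond. C9 also carries one hydrogen, and its remaining neighbour is a benzene ring with a fluorine on the ring carbon next to the point of attachment. The alkene is drawn trans, with the ring and C2 on opposite sides of C5-C9.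

The azide group is a chain of three nitrogens. N7 is the one bonded to carbon, N6 stands in the middle with a formal positive charge, and N8 is the free end with a formal negative charge. N8-N6 and N6-N7 are drawn as double bonds on both sides of the arrow, and N6 stays in the middle.

In the same step C2-C5 rises to a double bond and C5-C9 drops to a single bond. The product, `[CH2:2]=[CH:5][C@@H:9]([N:8]=[N+:6]=[N-:7])c1ccccc1F`, is an isomer with a new vinyl group made of C5 and C2, where C2 bears no nitrogen. C9 is now a stereocentre, drawn as one configuration, bearing the ring, one hydrogen, C5 and the azide group through N8. N7 is now the free end of the azide group, with the formal negative charge.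

On geometries from B3LYP-D3(BJ)/def2-SVP throughout: electronic energies in the gas phase, with barriers from the reactant at its lowest located minimum. At B3LYP/def2-SVP this step's barrier is 28.1 kcal/mol, at B3LYP-D3(BJ)/def2-SVP 25.3 kcal/mol: a move by -2.8 kcal/mol. The 54 steps of its class computed alike show -2.7 kcal/mol in the median for that change, eight of ten between -3.1 kcal/mol and -2.2 kcal/mol: this step lies inside that span. Add the class's median to a barrier at B3LYP/def2-SVP: in eight of ten or more of these steps the sum lay within 0.5 kcal/mol of the barrier at B3LYP-D3(BJ)/def2-SVP; on a next step of the class allow for as much. This step's own sum, 25.4 kcal/mol, misses its barrier at B3LYP-D3(BJ)/def2-SVP by 0.1 kcal/mol: within the allowance; with nothing added the two barriers lie 2.8 kcal/mol apart; this step is one of the 54 steps counted.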